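`C/[CH:7]=[CH:3]/[CH:5]=[CH:8]/O`

Start with the groups you can read off the drawing, a methyl group on C7 and a hydroxyl group on C8, in `C/[CH:7]=[CH:3]/[CH:5]=[CH:8]/O>>C[CH:7]1[CH:8](O)[CH:5]=[CH:3]1`. A carbon-carbon bond forms, a carbon-carbon single bond becomes a double bond and two carbon-carbon double bonds become single bonds: this pattern the step shares with the other members of its class, steps that start from one molecule, all from a public data set, all recomputed alike. For the class it counts which bonds change and which of them share an atom, nothing else in the molecule; no member has more than 10 non-hydrogen atoms. Now, what is the reactant? The four carbons C7, C3, C5 and C8 form a chain, with double bonds at C7-C3 and C5-C8, both drawn trans, joined by the single bond C3-C5. You are looking at a diene that is also an enol: the hydroxyl oxygen stands directly on C8, a double-bond carbon. The inner carbons C3 and C5 each bear one hydrogen, and each chain end bears one hydrogen beside its group. Which atoms meet? The two chain ends do: C8-C7 forms as a new carbon-carbon single bond. And the double bonds? C8-C5 drops to a single bond, C3-C7 drops to a single bond, and C5-C3 rises to a double bond, all in the same step. What do you get? You get a cyclobutene, a four-membered ring in which C7 bears the methyl group, C8 bears the hydroxyl group, and C5 and C3 are the alkene carbons. Barriers from the minimum at the reactant end of the path, in electronic energy, in the gas phase, on geometries optimised at B3LYP-D3(BJ)/def2-SVP. Between B3LYP-D3(BJ)/def2-SVP and ωB97M-V/def2-TZVP this step's barrier moves by -0.7 kcal/mol: from 37.9 kcal/mol to 37.2 kcal/mol. Of its class 388 steps are computed alike: for them that move has a median of +1.2 kcal/mol, and eight of ten lie between -0.1 kcal/mol and +2.5 kcal/mol: this step lies under the lower end of that span. A median move of +1.2 kcal/mol is less than the scatter around it: the allowance counts for more than the median; take the barrier at B3LYP-D3(BJ)/def2-SVP of a next step computed alike and add the median of its class; the barrier at ωB97M-V/def2-TZVP should lie within 1.3 kcal/mol of that: eight of ten or more of the counted steps lay inside. With nothing added this step's barriers at B3LYP-D3(BJ)/def2-SVP and at ωB97M-V/def2-TZVP lie 0.7 kcal/mol apart; the class's median added gives a sum of 39.1 kcal/mol, 1.9 kcal/mol away: outside the allowance; here the barrier at B3LYP-D3(BJ)/def2-SVP taken as it is lies nearer than the sum. The 388 steps counted include this step.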